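Take the reactant end of the path and accept only what the drawing shows: `C[N-:2][N+:7]#[C:9]C(F)(F)F.Fc1c(F)c(F)c([C:8]#[CH:4])c(F)c1F>>C[n:2]1[n:7][c:9](C(F)(F)F)[c:8](-c2c(F)c(F)c(F)c(F)c2F)[cH:4]1`. On the left, N2 carries a methyl group and a formal negative charge. N7 is bonded to N2, carries a formal positive charge and is joined by a triple bond to C9, and C9 holds a trifluoromethyl group. In the other molecule C8 and C4 share a triple bond: C8 holds a benzene ring with five fluorine atoms, C4 holds a hydrogen. On the right of the arrow stands a new ring of five atoms. The drawing names the atoms that close it: two bonds form, C9-C8 and N2-C4. The carbon holding the trifluoromethyl group thus ends up beside the carbon holding the fluorinated ring, and the nitrogen with the methyl group beside the carbon with the hydrogen.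

The step drawn here, read from left to right, is a 1,3-dipolar cycloaddition of a nitrile imine to an alkyne.

A name for the step settles nothing about its energies or its bonds, so the numbers have to come from the calculation. Barriers are counted from the complex of the two partners; unless something else is named they are given in electronic energy, in the gas phase, at B3LYP-D3(BJ)/def2-SVP. For the bonds, bond orders are Wiberg bond orders in the IAO basis. Along the path the bonds change in one stage.

Where, then, does the transition state lie? The transition state comes at 23% of the stretch of the path in which the bonds change. A sceptic asks for the height as well. How high is that saddle point? The calculation arrives at a barrier in electronic energy above the complex of the two partners at B3LYP-D3(BJ)/def2-SVP in the gas phase that comes to 10.5 kcal/mol. Beside it stands a barrier in electronic energy above the complex of the two partners at ωB97M-V/def2-TZVP//B3LYP-D3(BJ)/def2-SVP in the gas phase that comes to 12.8 kcal/mol. And what of the bonds at that saddle point? Judged by how far the bond changes have come at the transition state, 16% on average (under 40% early, over 60% late), the transition state is early; the per cent of the stretch says where it lies on the way, which is another measure.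

Now the atoms themselves. Once the saddle point lies behind, what separates C9 from C8, and N2 from C4? At 48% of the stretch of the path in which the bonds change the electronic energy at B3LYP-D3(BJ)/def2-SVP in the gas phase is 1.2 kcal/mol below the complex of the two partners, with C9-C8 at 2.02 Å (bond order 0.59), N2-C4 at 2.07 Å (0.57). Take nothing from one reading alone: keep watching the same pairs of atoms, C9 with C8 and N2 with C4. Further along the stretch, how close do C9 and C8 stand, and N2 and C4? At 98% of that stretch the energy is -84.1 kcal/mol, with C9-C8 at 1.48 Å (bond order 1.21), N2-C4 at 1.44 Å (1.21). The point at 98% of that stretch is not the path's end: its energy stands 23.8 kcal/mol above the minimum at the product end of the path. The step carries a -107.9 kcal/mol reaction energy in electronic energy between the minima at the two ends of the path at B3LYP-D3(BJ)/def2-SVP in the gas phase.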